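`Cl[B:8](Cl)[CH2:5]/[CH:1]=[CH:2]/c1ccc(Br)cc1>>Cl[B:8](Cl)[C@@H:2](c1ccc(Br)cc1)[CH:1]=[CH2:5]`

`C[Si](C)(C)/[CH:2]=[CH:1]/[CH2:5][B:8](Cl)Cl>>C[Si](C)(C)[C@H:2]([CH:1]=[CH2:5])[B:8](Cl)Cl`

The pair shown is made of two reactions of a single class: from left to right as drawn, a 1,3-borotropic shift of an allylboron compound each time.

One swap separates the two drawings: the 4-bromophenyl member carries a 4-bromophenyl group on C2, and the trimethylsilyl member carries a trimethylsilyl group on that same atom. Left-hand side of each member: one molecule with a chain of three carbons, C5, C1 and C2, where B8 and its two chlorines sit on the methylene end C5 and the double bond lies between C1 and C2. Right-hand side of each member: one molecule, an isomer of the left-hand one, where B8 and its two chlorines sit on C2 and C5 is a terminal methylene double-bonded to C1. Bond changes, the same in both members: B8-C2 forms and B8-C5 breaks. C5-C1 rises to a double bond and C1-C2 drops to a single bond. Now the changed group. It is bonded directly to C2 on both sides, through silicon in the trimethylsilyl member and through a ring carbon in the 4-bromophenyl member, with the bromine para to that ring carbon. C2 is thus an atom whose bonds change. On the left-hand side the group stands three bonds from B8. On the right-hand side C2 holds the group, B8, C1 and one hydrogen.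

Neither the level nor the medium changes: each number is a reaction energy at B3LYP-D3(BJ)/def2-SVP in the gas phase; either member's reaction energy is a difference between the reactant and the product, each at its lowest located minimum: right-hand side less left-hand side; neither kind of energy has structures of its own: structures and harmonic frequencies are those of B3LYP-D3(BJ)/def2-SVP; two reaction energies within 1.0 kcal/mol of each other are too close to call; otherwise the more negative one is named as the lower; in the zero-point-corrected energy each molecule's electronic energy is raised by the zero-point energy of its harmonic vibrations.

The 4-bromophenyl member's reaction energy in electronic energy amounts to 6.2 kcal/mol, the trimethylsilyl member's to -5.6 kcal/mol; the two differ by 11.8 kcal/mol, with the trimethylsilyl member the lower.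

In the zero-point-corrected energy the reaction energy of the 4-bromophenyl member is 5.9 kcal/mol and that of the trimethylsilyl member -5.4 kcal/mol; the difference comes to 11.3 kcal/mol, and the lower value belongs to the trimethylsilyl member.

Subtracting the 4-bromophenyl member's reaction energy from the trimethylsilyl member's gives the energy of a formal exchange: the trimethylsilyl member's reaction forwards, the 4-bromophenyl member's backwards.

On going from electronic energy to the zero-point-corrected energy the reaction energy of the 4-bromophenyl member shifts by -0.3 kcal/mol, the one of the trimethylsilyl member by +0.2 kcal/mol; with its sign, the difference is -11.8 kcal/mol before and -11.3 kcal/mol after the change, 0.5 kcal/mol apart.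

For this class the count runs over 88 pairs, which draw on 89 reactions: 0.4 kcal/mol is the median size of a difference's change, 0.2 kcal/mol that of a reaction energy's shift; in eight pairs out of ten the change is 0.6 kcal/mol or less; 69 pairs can be ranked in electronic energy, and in the zero-point-corrected energy the ranking is unchanged in 69, reversed in none and lost, as too close, in none; this pair was itself counted.

For one more pair from the class, the difference in the zero-point-corrected energy can be put equal to the one in electronic energy, a rule that is off by 0.6 kcal/mol or less eight times out of ten; the ranking is kept in 69 of 69 ranked pairs; here the difference is no steadier than a single reaction energy, whose median shift is 0.2 kcal/mol against 0.4 kcal/mol; the accuracy of the harmonic treatment is not what these counts test.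

This pair: a change of 0.5 kcal/mol in the difference, within the 0.6 kcal/mol that covers eight pairs in ten; and the trimethylsilyl member keeps the lower reaction energy from electronic energy to the zero-point-corrected energy.

How often such an estimate holds was counted on some computed cases of the class; for further cases it may hold less often.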